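Which bonds are new, and which are gone, when the two molecules of `C[C:9](C)=[S+:6][O-:7].COC(OC)[C:1]#[CH:5]>>COC(OC)[C:1]1=[CH:5][O:7][S:6][C:9]1(C)C` combine into one? In the sulfine `C[C:9](C)=[S+:6][O-:7]`, C9 carries two methyl groups and is double-bonded to S6; S6 bears a formal positive charge and is joined to O7, which bears a formal negative charge. In the alkyne `[CH:5]#[C:1]C(OC)OC`, the triple bond runs between C1 and C5. C5 is the terminal carbon, with one hydrogen, and C1 carries a dimethoxymethyl group, a carbon with one hydrogen and two methoxy groups. As drawn, from left to right, this step is a 1,3-dipolar cycloaddition of a sulfine (a thiocarbonyl oxide) to an alkyne. The product `COC(OC)[C:1]1=[CH:5][O:7][S:6][C:9]1(C)C` is one neutral molecule with a ring of five atoms. Read round, the ring runs C1, C5, O7, S6, C9 and back to C1. Two bonds are new: C9-C1 joins the sulfine carbon to the alkyne carbon that bears the dimethoxymethyl group, and O7-C5 joins the oxygen to the terminal carbon. No connection between atoms is gone on the product side. C9-S6 drops to a single bond, and C1-C5 is drawn as a double bond in the ring. S6 and O7 are drawn without formal charge in the product, and C9 has four single bonds: to two methyl carbons, to S6 and to C1. Only the level of the energy changes: the geometries are those of B3LYP-D3(BJ)/def2-SVP; each reaction energy is taken between the separate, relaxed molecules of the two sides; the energies are electronic, in the gas phase. At B3LYP/def2-SVP this step's reaction energy is -54.2 kcal/mol; at B3LYP-D3(BJ)/def2-SVP it is -63.1 kcal/mol, a shift of -8.9 kcal/mol. For this class (679 counted steps), the shift has a median of -8.7 kcal/mol, eight of ten from -10.6 kcal/mol to -6.5 kcal/mol; among those counted, this step lies inside that span. With a further step of this class in hand, the class's rule gives its reaction energy at B3LYP-D3(BJ)/def2-SVP as the one at B3LYP/def2-SVP less 8.7 kcal/mol, with a margin of 2.2 kcal/mol (how far the span above reaches from its median); the margin is on the shift between the two levels alone, not on how accurate either level is. Applied to this step, the rule turns -54.2 kcal/mol into -62.9 kcal/mol (less 8.7 kcal/mol); the calculation at B3LYP-D3(BJ)/def2-SVP has -63.1 kcal/mol, 0.2 kcal/mol away, inside the margin. The def2-SVP basis is too small for the bonds of oxidised sulfur. This step's reaction energy is better taken from ωB97M-V/def2-TZVP, which on the same geometries gives -50.4 kcal/mol.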